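Which bonds change in the step `CC[S@:5](=O)[O:9][CH2:6][C:3]#[C:1]c1ccc(Cl)cc1>>CC[S:5](=O)(=[O:9])[C:1](c1ccc(Cl)cc1)=[C:3]=[CH2:6]`, and where does its barrier stand among the barriers of its class?

In the reactant, S5 carries an ethyl group, a doubly bonded oxygen and the singly bonded oxygen O9, and it is drawn with a defined configuration. O9 leads on to the methylene carbon C6, C6 is joined to C3 of a carbon-carbon triple bond, and the other alkyne carbon, C1, bears a para-chlorophenyl ring. The step drawn here, read from left to right, is a [2,3] rearrangement of a propargyl sulfinate to an allenyl sulfone.

The C6-O9 bond breaks, which takes the oxygen off the methylene end of the propargyl chain, and the new bond C1-S5 forms at the end that bears the aryl ring. C3-C6 rises to a double bond, C1-C3 drops from a triple to a double bond, and O9-S5 rises to a double bond. At the saddle point the reacting atoms S5, O9, C6, C3 and C1 form a ring of five atoms. In the product `[CH2:6]=[C:3]=[C:1](c1ccc(Cl)cc1)[S:5](=O)(=[O:9])CC`, S5 bears two doubly bonded oxygens, the ethyl group and C1, with no configuration marked; C1 bears S5 and the aryl ring; C3 is the central carbon of the allene, between C1 and the terminal methylene carbon C6.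

The geometries come from B3LYP-D3(BJ)/def2-SVP; the barriers, electronic energies in the gas phase, count from the reactant at its lowest located minimum. From B3LYP-D3(BJ)/def2-SVP to B3LYP-D3(BJ)/def2-TZVP this step's barrier goes from 33.7 kcal/mol to 27.6 kcal/mol: by -6.1 kcal/mol. Its class, 85 steps computed alike, has a median of -6.2 kcal/mol for that change, with eight of ten from -7.2 kcal/mol to -5.6 kcal/mol: this step lies inside that span. Take the barrier at B3LYP-D3(BJ)/def2-SVP of a next step computed alike and add the median of its class; the barrier at B3LYP-D3(BJ)/def2-TZVP should lie within 1.0 kcal/mol of that: the sum lay that near in eight of ten or more of the steps counted. For this step the sum of 33.7 kcal/mol and the median is 27.5 kcal/mol; the barrier at B3LYP-D3(BJ)/def2-TZVP is 27.6 kcal/mol, 0.1 kcal/mol away, within the allowance; without the median the distance is 6.1 kcal/mol. This step is not among the 85 steps counted.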